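`CC[N+:9](=[CH2:4])[O-:7].NC(=O)[CH:3]=[CH2:6]>>CC[N:9]1[CH2:4][CH2:6][C@H:3](C(N)=O)[O:7]1`

`C=CC[N+:9](=[CH2:4])[O-:7].NC(=O)[CH:3]=[CH2:6]>>C=CC[N:9]1[CH2:4][CH2:6][C@@H:3](C(N)=O)[O:7]1`

One class holds both reactions shown: taken from left to right as drawn, either one is a 1,3-dipolar cycloaddition of a nitrone to an alkene.

Apart from the configuration drawn at C3, which is arbitrary since each reaction gives both enantiomers, one thing separates the two drawings: N9 carries an ethyl group in the ethyl member and an allyl group in the allyl member. On the left-hand side of each reaction stand two molecules. One is the nitrone, with a double bond C4-N9, a positive formal charge on N9 and a negative one on O7. The other is an alkene with its double bond C6-C3, a carbamoyl group on C3 and a methylene end at C6. The right-hand side holds one molecule, built around a five-membered ring of N9, C4, C6, C3 and O7. Two bonds stand there that the left-hand side does not have: the new bond C4-C6 and the new bond O7-C3. C4-N9 drops to a single bond, C6-C3 drops to a single bond, and the formal charges on N9 and O7 are gone. The changed group is bonded to N9 on both sides, on the nitrone nitrogen at the left and on the ring nitrogen at the right. That puts it on an atom whose bonds change, and next to C4 and O7, the two atoms of the nitrone that take the new bonds.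

One definition serves both members: right-hand side less left-hand side, taken between the separate, relaxed molecules of the two sides; in the solvent model no structure is relaxed again: reactants and products stand as optimised in the gas phase; which member has the lower, that is the more negative, reaction energy is said only for differences above 1.0 kcal/mol; only the medium changes; the reaction energies stay electronic and at B3LYP-D3(BJ)/def2-SVP.

In the gas phase the ethyl member shows a reaction energy of -34.3 kcal/mol, the allyl member one of -36.0 kcal/mol: the allyl member is lower in reaction energy by 1.7 kcal/mol.

In a conductor-like polarizable continuum model of toluene, -31.3 kcal/mol is computed as the reaction energy of the ethyl member, -33.2 kcal/mol as that of the allyl member; the two differ by 1.9 kcal/mol, with the allyl member the lower.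

On paper, the allyl member's reaction forwards and the ethyl member's backwards add up to an exchange, whose energy is the allyl member's reaction energy less the ethyl member's.

The step from the gas phase to the conductor-like model of toluene changes the reaction energy of the ethyl member by +3.0 kcal/mol and that of the allyl member by +2.8 kcal/mol: the difference goes from -1.7 kcal/mol to -1.9 kcal/mol, a change of 0.2 kcal/mol.

From 353 reactions of this class 286 pairs were formed and counted: a reaction energy shifts by 2.1 kcal/mol in the median, a difference by 0.4 kcal/mol (sizes only); eight in ten differences change by 0.7 kcal/mol at most; ranking is possible in the gas phase for 195 pairs: in the conductor-like model of toluene the ranking comes out the same in 176, opposite in none, too close to call in 19; that count includes this pair.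

Given a further pair from this class, the difference in the gas phase is kept as the estimate in the conductor-like model of toluene, with 0.7 kcal/mol either way covering eight cases out of ten; the ranking is kept in 176 of 195 ranked pairs; for a single reaction energy the median shift is 2.1 kcal/mol, two times the difference's 0.4 kcal/mol or more; what is measured is the change of medium, not the error of the continuum model.

The rule, applied to this pair, misses by 0.2 kcal/mol, within the 0.7 kcal/mol allowed; the allyl member stays the lower member, in the gas phase and in the conductor-like model of toluene.

How often such an estimate holds was counted on some computed cases of the class; for further cases it may hold less often.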